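Which bonds have to be made and broken in `C[c:7]1o[c:6](C)[cH:8][cH:1]1.COC(=O)OC[CH:4]=[O:5]>>COC(=O)OC[C@H:4]1[C@:7]2(C)O[C@@:6](C)([CH:8]=[CH:1]2)[O:5]1`? Two new bonds form, C7-C4 and C6-O5, and no bond is drawn as breaking outright. Look closer, though, and you see what changes along the way. C4-O5 drops to a single bond. C7-C1 drops to a single bond, C8-C6 drops to a single bond, and C1-C8 rises to a double bond. Who carries what? In the diene `C[c:7]1[cH:1][cH:8][c:6](C)o1`, C7 and C6 are the ring carbons that bear the methyl groups, and in `COC(=O)OC[CH:4]=[O:5]` the atoms C4 and O5 are the aldehyde group. The step drawn here, read from left to right, is a hetero-Diels-Alder reaction of a diene with a heterodienophile.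

What does the saddle point look like? It is endo, and the reacting atoms there form a ring of six atoms. The saddle point and the minima on both sides were optimised at B3LYP-D3(BJ)/def2-SVP, and each other level is a single point on those geometries. Now ask yourself two things. How high is the barrier, and how far does that number differ from level to level? What follows is electronic energy at B3LYP-D3(BJ)/def2-SVP in the gas phase, with each barrier counted from the separated molecules, wherever nothing else is named.

Take the shifts one at a time. With B3LYP-D3(BJ)/def2-SVP as the reference, PBE0-D3(BJ)/def2-SVP//B3LYP-D3(BJ)/def2-SVP gives a barrier, counted from the separated molecules, that is 3.3 kcal/mol lower, in electronic energy in the gas phase. Next, with B3LYP-D3(BJ)/def2-SVP as the reference, ωB97X-D/def2-SVP//B3LYP-D3(BJ)/def2-SVP gives a barrier, counted from the separated molecules, that is 1.1 kcal/mol higher, in electronic energy in the gas phase. The last level has another basis set too, and with B3LYP-D3(BJ)/def2-SVP as the reference, ωB97M-V/def2-TZVP//B3LYP-D3(BJ)/def2-SVP gives a barrier, counted from the separated molecules, that is 1.6 kcal/mol higher, in electronic energy in the gas phase.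

And the barriers themselves, in the same order? We begin with a 15.9 kcal/mol barrier at B3LYP-D3(BJ)/def2-SVP in the gas phase, in electronic energy, above the separated molecules. Then you have a 12.6 kcal/mol barrier at PBE0-D3(BJ)/def2-SVP//B3LYP-D3(BJ)/def2-SVP in the gas phase, in electronic energy, above the separated molecules. Next stands a 17.0 kcal/mol barrier at ωB97X-D/def2-SVP//B3LYP-D3(BJ)/def2-SVP in the gas phase, in electronic energy, above the separated molecules. You finish with a 17.5 kcal/mol barrier at ωB97M-V/def2-TZVP//B3LYP-D3(BJ)/def2-SVP in the gas phase, in electronic energy, above the separated molecules.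

How do the two sides of the step stand against each other? You begin with a reaction energy of 0.8 kcal/mol at B3LYP-D3(BJ)/def2-SVP in the gas phase, in electronic energy, between the separate, relaxed molecules of the two sides. Beside it stands a reaction energy of -6.3 kcal/mol at PBE0-D3(BJ)/def2-SVP//B3LYP-D3(BJ)/def2-SVP in the gas phase, in electronic energy, between the separate, relaxed molecules of the two sides. Then comes a reaction energy of -3.5 kcal/mol at ωB97X-D/def2-SVP//B3LYP-D3(BJ)/def2-SVP in the gas phase, in electronic energy, between the separate, relaxed molecules of the two sides. Finally, there is a reaction energy of -3.7 kcal/mol at ωB97M-V/def2-TZVP//B3LYP-D3(BJ)/def2-SVP in the gas phase, in electronic energy, between the separate, relaxed molecules of the two sides.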